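How high is the climb when one molecule must close two new carbon-carbon bonds across the alkene of another?

The step as drawn is `C/[N+:7]([CH2-:3])=[CH:8]\[C:5](C)=O.C/[CH:6]=[CH:9]/CC#N>>C[N:7]1[CH2:3][C@H:9](CC#N)[C@@H:6](C)[C@@H:8]1[C:5](C)=O`.

The step drawn here, read from left to right, is a 1,3-dipolar cycloaddition of an azomethine ylide to an alkene.

Partner A is `[CH2-:3]/[N+:7](C)=[CH:8]/[C:5](C)=O`, which bears C3, C5, N7 and C8, and partner B is `C/[CH:6]=[CH:9]/CC#N`, which bears C6 and C9. Reading the structures, C3 is a methylene end with a formal negative charge, bonded to N7, which has a formal positive charge and a methyl group. C8 is double-bonded to N7 and bears an acetyl group through C5. On partner B, C6 bears a methyl group and C9 a cyanomethyl group, and these two carbons share the double bond. Two bonds form, C8-C6 and C3-C9, and C6-C9 and N7-C8 each drop to a single bond. The product holds a five-membered ring with one nitrogen atom.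

How far apart are the atoms of the new bonds at the transition state? The exo saddle point, with the acetyl carbonyl group s-cis to the N7-C8 double bond, has 2.47 Å for C8-C6 and 2.23 Å for C3-C9 at the transition state. The other end of the path has C8-C6 measuring 1.54 Å at the product end of the path and C3-C9 measuring 1.56 Å.

How far has each new bond come in electronic terms? By bond order is meant the Wiberg bond order in the IAO basis, by charge the IAO charge, at B3LYP-D3(BJ)/def2-SVP. The saddle point carries a C8-C6 bond order of 0.26 at the transition state and a C3-C9 bond order of 0.36. Along the path, C8-C6 has covered 27% of the way to its product bond order, and C3-C9 has covered 37% of the way to its product bond order. On average the two forming bonds stand at 32% of their change in bond order, and the structure has a synchronicity of 0.84 at the transition state. The saddle point is early, and the path has a single stage.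

And the bonds already in place? The transition state has a C6-C9 bond order of 1.54 at the transition state, a C3-N7 bond order of 1.35 and a C8-C5 bond order of 1.16.

Which partner gives electrons as the new bonds grow? In the calculation, partner A has given up 0.09 e of charge at the transition state, and partner B has taken up 0.09 e of charge at the transition state. Energies enter here, and unless something else is named, an energy here is a free energy (low modes after Grimme, 1 atm) at B3LYP-D3(BJ)/def2-TZVP on geometries from B3LYP-D3(BJ)/def2-SVP in the gas phase and a barrier is counted from the separated molecules. Among the orbitals, the gap from the HOMO of partner A to the LUMO of partner B at B3LYP-D3(BJ)/def2-SVP, 5.0 eV, is smaller than the gap from the HOMO of partner B to the LUMO of partner A at B3LYP-D3(BJ)/def2-SVP, 5.9 eV.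

What does it cost to bend each partner into shape? The electronic distortion energy of partner A at B3LYP-D3(BJ)/def2-SVP in the gas phase, 10.2 kcal/mol, and that of partner B, 10.2 kcal/mol, are about the same. Set against that cost is an electronic interaction energy of -20.4 kcal/mol between the two distorted partners at the transition state at B3LYP-D3(BJ)/def2-SVP in the gas phase.

How high is the climb, then? The calculation gives a barrier of 19.4 kcal/mol at B3LYP-D3(BJ)/def2-TZVP//B3LYP-D3(BJ)/def2-SVP in the gas phase, in free energy (low modes after Grimme, 1 atm), above the separated molecules.

Where does the step end? It ends with a reaction energy of -28.0 kcal/mol at B3LYP-D3(BJ)/def2-TZVP//B3LYP-D3(BJ)/def2-SVP in the gas phase, in free energy (low modes after Grimme, 1 atm), between the separate, relaxed molecules of the two sides. For steps of this kind the more reliable ωB97M-V/def2-TZVP puts the reaction energy about 14 kcal/mol lower than B3LYP-D3(BJ)/def2-TZVP does, which would make it about -42 kcal/mol in free energy for this step.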